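`CC[CH2:3][S:1][S@@:7](C)=[O:8]`

The bonds to be made and broken are H3-O8, H3-C3 and S1-S7, all read from the drawing `CC[CH2:3][S:1][S@@:7](C)=[O:8]>>CC[CH:3]=[S:1].C[S:7][OH:8]`. The step drawn here, read from left to right, is a syn elimination of a thiosulfinate over five centres, giving a thiocarbonyl compound and a sulfenic acid. The reactant `CC[CH2:3][S:1][S@@:7](C)=[O:8]` has an ethyl group on C3, and C3 also carries two hydrogens, one of them H3, and the sulfur S1. S1 is joined to S7, a stereocentre as drawn, which bears a methyl group and the doubly bonded oxygen O8. H3 passes from C3 to O8: the H3-C3 bond breaks, the H3-O8 bond forms, and the S1-S7 bond breaks. At the saddle point, H3, C3, S1, S7 and O8 form a ring of five atoms. C3-S1 rises to a double bond in `CC[CH:3]=[S:1]`, where C3 now bears one hydrogen. S7-O8 drops to a single bond in `C[S:7][OH:8]`, where O8 now bears the former H3. Gas phase, electronic energies, barriers from the reactant at its lowest located minimum; the geometries come from B3LYP-D3(BJ)/def2-SVP. This step's barrier reads 25.8 kcal/mol at M06-2X/def2-TZVP and 27.9 kcal/mol at ωB97M-V/def2-TZVP, a move by +2.1 kcal/mol. The class's own record, 96 steps computed alike: a median move of +2.1 kcal/mol, eight of ten from +1.8 kcal/mol to +2.2 kcal/mol: this step lies inside that span. Take what M06-2X/def2-TZVP gives for the barrier of a next step computed alike, add the class's median, and the result estimates the ωB97M-V/def2-TZVP barrier within an allowance of 0.3 kcal/mol: the sum lay that near in eight of ten or more of the steps counted. The bare distance between this step's two barriers is 2.1 kcal/mol; once the median is added the distance is 0.0 kcal/mol (the sum: 27.9 kcal/mol): within the allowance. This step is one of the 96 steps counted.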